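`[CH:9]#[N+:2][S-:3].CC(=O)c1ccc([C:5]#[CH:6])cc1>>CC(=O)c1ccc(-[c:5]2[cH:9][n:2][s:3][cH:6]2)cc1`

`C[C:9]#[N+:2][S-:3].CC(=O)c1ccc([C:5]#[CH:6])cc1>>CC(=O)c1ccc(-[c:5]2[c:9](C)[n:2][s:3][cH:6]2)cc1`

Each of the two reactions drawn here, read from left to right, is a 1,3-dipolar cycloaddition of a nitrile sulfide to an alkyne.

The single change between the two structures lies on C9: the hydrogen member carries a hydrogen atom on that carbon, the methyl member a methyl group. In each member the nitrile sulfide is a chain of three atoms, C9, N2 and S3, drawn with a triple bond between C9 and N2, a positive formal charge on N2 and a negative formal charge on S3. Both members share one alkyne: a benzene ring bears an acetyl group and, para to it, the alkyne carbon C5, whose triple bond runs to the terminal carbon C6, which bears a hydrogen atom. Two bonds form in each reaction, C9-C5 and S3-C6, and no bond breaks. C9-N2 and C5-C6, triple bonds in the reactants, stand as ring bonds in the products. The group that varies sits directly on a reacting atom: C9 is one end of the three-atom chain and receives the new bond to C5. Each product is an isothiazole, a five-membered ring with an acetylphenyl substituent. Its ring runs through C5, C9, N2, S3 and C6 and closes back on C5. The acetylphenyl group stands on C5, C6 bears its hydrogen atom, and C9, next to N2, bears the hydrogen atom in the product of the hydrogen member and the methyl group in the product of the methyl member.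

The barriers are given in electronic energy, in the gas phase; the two barriers have the same kind of zero: the separated molecules; the energies at both levels rest on the geometries optimised at B3LYP-D3(BJ)/def2-SVP; at 1.0 kcal/mol or less a gap counts as too close to call.

The barriers at B3LYP-D3(BJ)/def2-SVP are 6.7 kcal/mol for the hydrogen member and 5.5 kcal/mol for the methyl member; between the two lies a gap of 1.2 kcal/mol, the methyl member being the lower.

The hydrogen member's barrier stands at 8.2 kcal/mol and the methyl member's at 7.6 kcal/mol at B3LYP-D3(BJ)/def2-TZVP: 0.6 kcal/mol apart, and so too close to call.

From B3LYP-D3(BJ)/def2-SVP to B3LYP-D3(BJ)/def2-TZVP the hydrogen member's barrier moves by +1.5 kcal/mol and the methyl member's by +2.1 kcal/mol; taken as the methyl member's barrier less the hydrogen member's, the gap is -1.2 kcal/mol at B3LYP-D3(BJ)/def2-SVP and -0.6 kcal/mol at B3LYP-D3(BJ)/def2-TZVP, a move of 0.6 kcal/mol.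

Over 343 counted pairs, made of 273 reactions of this class, 2.2 kcal/mol is the median size of a barrier's move and 0.2 kcal/mol that of a gap's; eight of ten gaps move by 0.6 kcal/mol or less; among the 116 pairs with a called gap at B3LYP-D3(BJ)/def2-SVP the order is the same at B3LYP-D3(BJ)/def2-TZVP for 92, the other way round for 1 and too close to call for 23; this pair is one of those counted.

If a further pair of this class is in question, take the gap at B3LYP-D3(BJ)/def2-SVP as the estimate of the gap at B3LYP-D3(BJ)/def2-TZVP, usually to within 0.6 kcal/mol; the barriers themselves move at least twice as far: 2.2 kcal/mol in the median against 0.2 kcal/mol; the 0.6 kcal/mol comes from the spread of the gaps' moves and says nothing of the error of either level.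

The gap of this pair moves by 0.6 kcal/mol, which lies within the 0.6 kcal/mol that covers eight cases of ten; and the order that is called at B3LYP-D3(BJ)/def2-SVP cannot be called at B3LYP-D3(BJ)/def2-TZVP.

How often such an estimate holds was counted on some computed cases of the class; for further cases it may hold less often.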